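In `O=[c:8]1[o:6][c:2](-c2cccc(-c3ncco3)c2)[n:3][s:7]1>>O=[C:8]=[O:6].c1cc(-c2ncco2)cc([C:2]#[N+:3][S-:7])c1` the bonds to name are C2-O6 and S7-C8, which break, and C2-N3 and C8-O6, which gain order. The step drawn here, read from left to right, is a loss of carbon dioxide from a 1,3,4-oxathiazol-2-one to a nitrile sulfide.

Notes on the reactant, `O=[c:8]1[o:6][c:2](-c2cccc(-c3ncco3)c2)[n:3][s:7]1`: the heterocycle is a five-membered ring, and going round it the atoms are C8, O6, C2, N3, S7 and back to C8. C8 is the carbonyl carbon: it carries an exocyclic oxygen and sits between O6 and S7. C2 sits between O6 and N3 and carries the aryl group, a benzene ring. That benzene ring has a second substituent, meta to the heterocycle: an oxazole ring, joined through its carbon between nitrogen and oxygen. Neither the benzene ring nor the oxazole ring has a bond on the list of changes, and both come through as drawn.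

Cutting C2-O6 and S7-C8 opens the heterocycle and splits it into two molecules. C8 goes off with O6 and the exocyclic oxygen, while C2, N3 and S7 stay with the aryl group. No bond forms between atoms that were apart in the reactant. What is new is in the bond orders and formal charges. C8-O6 rises to a double bond in carbon dioxide, `O=[C:8]=[O:6]`, where C8 bears two doubly bonded oxygens. In `[S-:7][N+:3]#[C:2]c1cccc(-c2ncco2)c1`, C2-N3 is drawn as a triple bond, C2 bears the aryl group, N3 carries a formal positive charge, and S7 is the terminal atom with a formal negative charge.

The geometries come from B3LYP-D3(BJ)/def2-SVP; the barriers, electronic energies in the gas phase, count from the reactant at its lowest located minimum. At M06-2X/def2-TZVP this step's barrier is 40.8 kcal/mol, at ωB97M-V/def2-TZVP 41.9 kcal/mol: a move by +1.1 kcal/mol. For that change the class's median is +1.1 kcal/mol over 170 steps computed alike; eight of ten lie between +0.7 kcal/mol and +1.2 kcal/mol; this step lies inside that span. For a next step of this class computed alike: add the class's median to the barrier at M06-2X/def2-TZVP and allow for 0.4 kcal/mol: in eight of ten or more of these steps the sum lay that near the barrier at ωB97M-V/def2-TZVP. For this step the sum is 41.9 kcal/mol and the barrier at ωB97M-V/def2-TZVP 41.9 kcal/mol: 0.0 kcal/mol apart, within the allowance; taken as it is, the barrier at M06-2X/def2-TZVP misses that at ωB97M-V/def2-TZVP by 1.1 kcal/mol; this step is one of the 170 steps counted.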